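Which bonds have to be made and broken in `C[C@H:1]1[C:5](=O)[CH:6]=[C:2]1c1ccccc1Cl>>C/[CH:1]=[C:2](/c1ccccc1Cl)[CH:6]=[C:5]=O`? C1-C5 breaks, and no pair of atoms gains a bond it lacked. The other three changes are changes of order along the labelled atoms: C5-C6 rises to a double bond, C2-C1 rises to a double bond, and C6-C2 drops to a single bond.

As drawn, from left to right, this step is an electrocyclic ring opening of a cyclobutenone to a vinylketene.

What does the reactant hold at these atoms? Its four-membered ring runs C1, C2, C6, C5 and back to C1. C5 is the carbonyl carbon, doubly bonded to its oxygen and singly bonded to C1 and C6. C6 bears one hydrogen and is doubly bonded to C2. C2 carries the aryl group, a phenyl ring with a chlorine ortho to the point of attachment. C1 is the saturated ring carbon: it bears a methyl group and one hydrogen, and as drawn it is a stereocentre.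

What stands at the two ends of the bond that breaks? C1-C5 has the carbonyl carbon at one end and the methyl-bearing carbon at the other. The aryl group stands on neither end.

What is new in the product? The ring is gone, and the four labelled carbons form an open chain. C5 is now the central carbon of a ketene unit, doubly bonded to both C6 and its oxygen. C1 is now an alkene carbon, and the new double bond to C2 is drawn with the methyl group on the same side as C6, opposite the aryl group.

Both barriers are electronic energies in the gas phase, counted from the reactant at its lowest located minimum, on geometries from B3LYP-D3(BJ)/def2-SVP. The barrier of this step: 29.5 kcal/mol at B3LYP-D3(BJ)/def2-SVP; 32.4 kcal/mol at ωB97M-V/def2-TZVP; the move, +2.9 kcal/mol. In its class, 578 steps computed alike, the same change comes to +3.4 kcal/mol in the median and to between +2.4 kcal/mol and +4.4 kcal/mol in eight of ten: this step lies inside that span. A next step of this class computed alike: its barrier at B3LYP-D3(BJ)/def2-SVP plus the class's median, give or take 1.0 kcal/mol, is what to expect at ωB97M-V/def2-TZVP: it held in eight of ten or more of these steps. For this step too the sum came within the allowance: 32.9 kcal/mol, 0.5 kcal/mol from its barrier at ωB97M-V/def2-TZVP.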